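`C=C[C:7]#[N+:5][O-:6].CS[CH:4]=[CH2:3]`

The bonds to be made are C7-C4 and O6-C3, and the reaction that makes them is `C=C[C:7]#[N+:5][O-:6].CS[CH:4]=[CH2:3]>>C=C[C:7]1=[N:5][O:6][CH2:3][C@H:4]1SC`. Two bonds form, and none of the bonds drawn on the left breaks.

What else differs between the two sides? C4-C3, the double bond of the sulfur-bearing partner, drops to a single bond. C7-N5 is drawn triple on the left and double on the right. N5-O6 is drawn single on both sides, and what differs there is the formal charges: N5 carries a plus and O6 a minus on the left, and both atoms are neutral on the right.

Which atoms meet which? On the left, C7 carries a vinyl group and is bonded to N5, and O6 stands on the other side of N5, so C7 and O6 are the two ends of a chain of three atoms. The other partner brings C4, which bears the methylthio group, and C3, its methylene end. C7 bonds to C4, and O6 bonds to C3.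

What does the product look like? Going round from C7 through N5, O6, C3 and C4 and back to C7 gives a ring of five atoms. The vinyl group stays on C7, drawn unchanged, and the methylthio group stays on C4. C4 now carries four different substituents and is drawn as one configuration.

What joins the two sides? Both new bonds belong to the same step, and at its transition state C7, N5, O6, C3 and C4 form a ring of five atoms.

How high is that saddle point?

No structure was relaxed in a solvent: each number there rests on single points at the gas-phase geometries and is set against the gas phase; energies are electronic, at B3LYP-D3(BJ)/def2-SVP, the barrier counted from the complex of the two partners; 0.5 kcal/mol or less counts as about the same.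

The calculation gives a barrier of 19.4 kcal/mol in the gas phase.

The conductor-like model raises the barrier by 0.4 kcal/mol in acetonitrile and raises it by 0.2 kcal/mol in toluene: both count as about the same as in the gas phase.

SMD raises the barrier by 0.3 kcal/mol in acetonitrile and raises it by 0.4 kcal/mol in toluene: both count as about the same as in the gas phase.

For each solvent the two continuum models, the conductor-like one and SMD, give barriers within 0.5 kcal/mol of each other.

By charge is meant the IAO charge.

The labelled atoms are C7, N5 and O6 of the chain that bears the vinyl group, and C3 and C4 of the sulfur-bearing partner; at them C7-C4 and O6-C3 form, C4-C3 drops to a single bond, and C7-N5 is drawn double on the right and triple on the left.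

The labelled atoms bear 0.24 e less charge, whatever its sign, at the transition state than at the reactant end of the path.

In every 100 steps computed alike whose labelled atoms bear over 0.10 e less charge, signs aside, at the transition state, acetonitrile in the conductor-like model lowers the barrier in 31, raises it in 31 and leaves it about the same in 38: this step belongs to the 38 with about the same barrier; in SMD acetonitrile leaves this step's barrier about the same.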